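Notes to self on one step: `C/[N:7]=[C:2](\c1ccc(-c2ncco2)cc1)[N:5]=[N+:9]=[N-:4]>>C[n:7]1[c:2](-c2ccc(-c3ncco3)cc2)[n:5][n:9][n:4]1`.

Seeing these structures, the forecaster thought of the lone pair on N7 attacking the terminal azide nitrogen N4. The open chain of five atoms would then close into a ring. As drawn, from left to right, this step is an azide-tetrazole ring closure. Reading the drawing: the methyl group is on N7, the aryl ring with its oxazole is on C2, and the azide runs from C2 through N5 and N9 out to N4. The product has a ring of five atoms, four of them nitrogen. One bond is drawn as new, N7-N4, and nothing is marked as breaking.

The forecaster expected the methyl group to leave the lone pair of N7 directed toward the azide chain. Closure should then need an in-plane rotation about the carbon-nitrogen single bond and little other reorganization. The forecaster judged that the aryl group on C2 would have a small net effect on the barrier. It reasoned that this group should slightly weaken N7 as a nucleophile and should also stabilize the developing ring. The forecaster still expected a barrier because the azide would have to bend and the chain would have to reach a planar cyclic arrangement while the gain from the ring would be only partly realized at the transition state. A small rotational cost might come on top, to reach the reactive arrangement from the lowest open minimum. The forecaster pictured the azide already noticeably bent at the transition state and the new bond roughly midway between the open form and the ring. The transition state would thus be central.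

Now the calculation. The path has a single stage, and the saddle point between the open form and the ring has a single imaginary frequency of 283i cm-1. Ground rule for the energies: unless something else is named, an energy here is an electronic energy at ωB97M-V/def2-TZVP on geometries from B3LYP-D3(BJ)/def2-SVP in the gas phase, and a barrier is counted from the reactant at its lowest located minimum. The climb comes out as a barrier of 13.9 kcal/mol in electronic energy above the reactant at its lowest located minimum at ωB97M-V/def2-TZVP//B3LYP-D3(BJ)/def2-SVP in the gas phase. The blind forecast of 18.5 kcal/mol for the barrier in electronic energy above the reactant at its lowest located minimum at ωB97M-V/def2-TZVP//B3LYP-D3(BJ)/def2-SVP in the gas phase was 4.6 kcal/mol too high. Across the whole step the computed balance is a reaction energy of -23.4 kcal/mol in electronic energy between the separate, relaxed molecules of the two sides at ωB97M-V/def2-TZVP//B3LYP-D3(BJ)/def2-SVP in the gas phase.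

Next, the new ring bond. The finished ring has N7-N4 measuring 1.35 Å at the product end of the path. Back at the saddle point, the optimised structure has N7-N4 measuring 2.20 Å at the transition state. The forecast of 2.10 Å for N7-N4 was 0.10 Å too short, which counts as a hit.

How far have charges and bonds come at that point? Bond orders are Wiberg bond orders in the IAO basis and charges are IAO charges, at B3LYP-D3(BJ)/def2-SVP. The calculation sets a charge of -0.32 e on N7 at the reactant end of the path beside a charge of -0.25 e on N7 at the transition state. For the azide terminus the pair is a charge of -0.13 e on N4 at the reactant end of the path and a charge of -0.08 e on N4 at the transition state. The bond orders come next, with an N7-N4 bond order of 0.32. N7-N4 stands at 23% of its change in bond order. The remaining chain bonds show a C2-N5 bond order of 1.08, an N7-C2 bond order of 1.73 and an N9-N4 bond order of 2.21. Now the shape of the saddle point as a whole: the blind forecast that the transition state would be central does not hold: this is an early transition state.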